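The question: for the step `C[c:5]1o[c:1](C)[cH:2][cH:4]1.COC(OC)[CH:3]=[O:8]>>COC(OC)[C@@H:3]1[C@:5]2(C)O[C@@:1](C)([CH:2]=[CH:4]2)[O:8]1`, what barrier and what reaction energy does each level of theory give, and how large is each shift against the level of the geometry?

In `C[c:5]1[cH:4][cH:2][c:1](C)o1`, C5 and C1 each carry a methyl group and each is bonded to the ring oxygen, while C4 and C2 carry one hydrogen each. In `COC([CH:3]=[O:8])OC`, C3 carries one hydrogen and the dimethoxymethyl group and is double-bonded to O8. Two bonds form, C5-C3 and C1-O8. C3-O8 drops to a single bond, as do C5-C4 and C2-C1, and C4-C2 rises to a double bond. The ring oxygen stays bonded to both C5 and C1 in `COC(OC)[C@H]1O[C@]2(C)C=C[C@@]1(C)O2`.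

The step drawn here, read from left to right, is a hetero-Diels-Alder reaction of a diene with a heterodienophile.

At the saddle point, the exo one with the dimethoxymethyl group as reference, the reacting atoms form a ring of six atoms. This saddle point and the minima on both sides were optimised at B3LYP-D3(BJ)/def2-SVP, and every other level is a single point on those geometries.

Here the level is B3LYP-D3(BJ)/def2-SVP in the gas phase, energies are told in electronic energy and a barrier is measured from the separated molecules, save where something else is named. The calculation gives a barrier of 16.3 kcal/mol above the separated molecules, in electronic energy at B3LYP-D3(BJ)/def2-SVP in the gas phase. The first single point yields a barrier of 13.0 kcal/mol above the separated molecules, in electronic energy at PBE0-D3(BJ)/def2-SVP//B3LYP-D3(BJ)/def2-SVP in the gas phase. The second yields a barrier of 17.7 kcal/mol above the separated molecules, in electronic energy at ωB97X-D/def2-SVP//B3LYP-D3(BJ)/def2-SVP in the gas phase. The third yields a barrier of 19.7 kcal/mol above the separated molecules, in electronic energy at ωB97X-D/6-311+G(d,p)//B3LYP-D3(BJ)/def2-SVP in the gas phase.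

Now the two ends of the step. On the geometry's own level, the step has a -1.0 kcal/mol reaction energy between the separate, relaxed molecules of the two sides, in electronic energy at B3LYP-D3(BJ)/def2-SVP in the gas phase. The first single point assigns it a -8.4 kcal/mol reaction energy between the separate, relaxed molecules of the two sides, in electronic energy at PBE0-D3(BJ)/def2-SVP//B3LYP-D3(BJ)/def2-SVP in the gas phase. The second assigns it a -5.4 kcal/mol reaction energy between the separate, relaxed molecules of the two sides, in electronic energy at ωB97X-D/def2-SVP//B3LYP-D3(BJ)/def2-SVP in the gas phase. The third assigns it a -2.5 kcal/mol reaction energy between the separate, relaxed molecules of the two sides, in electronic energy at ωB97X-D/6-311+G(d,p)//B3LYP-D3(BJ)/def2-SVP in the gas phase.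

How large is each shift of the barrier? For the first single point, in electronic energy in the gas phase, the change from B3LYP-D3(BJ)/def2-SVP to PBE0-D3(BJ)/def2-SVP//B3LYP-D3(BJ)/def2-SVP lowers the barrier, counted from the separated molecules, by 3.3 kcal/mol. For the second, in electronic energy in the gas phase, the change from B3LYP-D3(BJ)/def2-SVP to ωB97X-D/def2-SVP//B3LYP-D3(BJ)/def2-SVP raises the barrier, counted from the separated molecules, by 1.4 kcal/mol. For the third, in electronic energy in the gas phase, the change from B3LYP-D3(BJ)/def2-SVP to ωB97X-D/6-311+G(d,p)//B3LYP-D3(BJ)/def2-SVP raises the barrier, counted from the separated molecules, by 3.4 kcal/mol.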